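I start from the drawings. The first pair is `[CH2:2]=[CH:6]/[CH:5]=[CH:4]/OC` with `C=C[N+](=O)[O-]`, the second is `[CH2:2]=[CH:6]/[CH:5]=[CH:4]/C#N` with the same nitroalkene. One group is changed, and it sits on C4. In the first diene C4 carries a methoxy group, in the second a cyano group. C4 is one of the atoms that gets a new bond. The labelled reaction of the methoxy member is `CO/[CH:4]=[CH:5]/[CH:6]=[CH2:2].O=[N+]([O-])[CH:8]=[CH2:9]>>CO[C@@H:4]1[CH:5]=[CH:6][CH2:2][CH2:9][C@@H:8]1[N+](=O)[O-]`. I read the changes off it. C2-C9 forms and C4-C8 forms, and a ring of six atoms closes. C8 carries the nitro group, and it ends up next to the carbon with the varied group.

Now what to expect from the structures alone. The forecaster reasoned that the diene has to hand electron density to the nitroalkene. It reasoned that a methoxy group on C4 should push density into the diene. The cyano group would pull density out of the diene, and two partners short of electrons would then meet. The forecaster expected the methoxy member to have the lower barrier, with a wide gap between the two.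

I need a convention before any energy: unless something else is named, an energy here is an electronic energy at ωB97M-V/def2-TZVP on geometries from B3LYP-D3(BJ)/def2-SVP in the gas phase, and a barrier is counted from the separated molecules. On which member: the blind forecast that the methoxy member would have the lower barrier holds: the barrier in electronic energy above the separated molecules at ωB97M-V/def2-TZVP//B3LYP-D3(BJ)/def2-SVP in the gas phase for the methoxy member, 11.8 kcal/mol, is lower than that for the cyano member, 17.7 kcal/mol. As for the size of the gap, the blind forecast of 8.0 kcal/mol for the gap by which the methoxy member would lie below the other, both barriers taken in electronic energy above the separated molecules at ωB97M-V/def2-TZVP//B3LYP-D3(BJ)/def2-SVP in the gas phase, came out 2.1 kcal/mol too large. Stated from one member to the other, the barrier in electronic energy above the separated molecules at ωB97M-V/def2-TZVP//B3LYP-D3(BJ)/def2-SVP in the gas phase of the cyano member lies 5.9 kcal/mol above that of the methoxy member.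

Next I go into the two transition states. A word on terms: the charges are IAO charges and the bond orders are of Wiberg's kind, in the IAO basis, at B3LYP-D3(BJ)/def2-SVP. The changed group stands on C4. I ask about C4-C8 at once, and the calculation finds that the share of its change in bond order that C4-C8 has made at the transition state of the methoxy member, 14%, is smaller than that at the transition state of the cyano member, 23%. Within the methoxy member, C2-C9 is further along than C4-C8 at the transition state of the methoxy member. Within the cyano member, C2-C9 is further along than C4-C8 at the transition state of the cyano member. For both at once, the transition state is early in both members. I set aside what the change leaves alone: the two members are about the same in the share of its change in bond order that C2-C9 has made and the charge on C9, all at the transition state.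

Then the charges, atom by atom. On the substituted carbon, the charge on C4 at the transition state of the cyano member, -0.16 e, is more negative than that at the transition state of the methoxy member, 0.12 e. At the other end of the diene, the charge on C2 at the transition state of the cyano member, -0.24 e, is more positive than that at the transition state of the methoxy member, -0.27 e. Where the step ends I check too: the reaction energy in electronic energy between the separate, relaxed molecules of the two sides at ωB97M-V/def2-TZVP//B3LYP-D3(BJ)/def2-SVP in the gas phase for the methoxy member, -45.5 kcal/mol, and that for the cyano member, -44.8 kcal/mol, are about the same. One reacting atom is left, C8. Which charge on C8 goes with which barrier? In this pair the lower barrier in electronic energy above the separated molecules at ωB97M-V/def2-TZVP//B3LYP-D3(BJ)/def2-SVP in the gas phase goes with the more negative charge on C8 at the transition state.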